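Student: How high is the barrier when `CC(C)(N)C=O` splits into `CC(C)=N` and `C=O`, and what does the transition state look like?

A good way to answer is to take a forecast made from the structures alone and set the calculation beside it. The forecaster could see the labelled reaction, `C[C:3](C)([CH:5]=O)[NH2:7]>>C[C:3](C)=[NH:7].O=[CH2:5]`, the list of bonds that change, the method and the medium. It saw no energy, no length and no bond order. What the drawing tells anyone is this. H7 sits on N7, and N7 is bonded to C3, the carbon that carries two methyl groups and the aldehyde carbon C5. In the step N7-H7 breaks, C3-C5 breaks, and C5-H7 forms. The bond C3-N7 rises to a double bond. The reacting atoms N7, C3, C5 and H7 form a ring of four atoms at the transition state.

The forecaster reasoned that a hydrogen shift across four centres would have poor orbital overlap. It reasoned that the hydrogen would have to cross the ring while the bond it replaces lies almost perpendicular to its way. The two methyl groups on C3 were expected to support the growing double-bond character and to make the break of the carbon-carbon bond cheaper. The forecaster thought that C5 would accept the hydrogen readily, with the hydrogen expected to arrive in a partly hydride-like manner. The forecaster argued that two strong bonds would have to break with only partial repayment from the new ones, so it expected a high barrier. For the geometry, the forecaster pictured a considerably stretched carbon-carbon bond and a partly made bond from C5 to H7. The forecaster judged that bond making and bond breaking would be in balance, so that the transition state should be central.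

Now to the geometry that the calculation delivers. The new bond comes out with C5-H7 measuring 1.27 Å at the transition state, beside C5-H7 measuring 1.12 Å at the product end of the path. The blind forecast of 1.45 Å for C5-H7 at the transition state was 0.18 Å too long. The carbon-carbon bond starts with C3-C5 measuring 1.53 Å at the reactant end of the path, and the optimised saddle point has C3-C5 measuring 1.76 Å at the transition state. On this second distance, the forecast of 2.15 Å for C3-C5 was 0.39 Å too long.

How far have the bonds come? A word on terms: by bond order is meant the Wiberg bond order in the IAO basis, by charge the IAO charge, at B3LYP-D3(BJ)/def2-SVP. In the computed structure C5-H7 has made 63% of its change in bond order at the transition state, and N7-H7 has made 71% of its change in bond order. For the third bond, C3-C5 has made 35% of its change in bond order. Over the set, the three forming and breaking bonds have made 56% of their change in bond order on average. As to where the saddle point lies on the path, the blind forecast that the transition state would be central holds: this is a central transition state.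

That leaves the energy, and a convention is needed for it: what follows is electronic energy at ωB97M-V/def2-TZVP on geometries from B3LYP-D3(BJ)/def2-SVP in the gas phase wherever nothing else is named, with each barrier counted from the minimum at the reactant end of the path. The climb to the four-membered ring amounts to a barrier of 92.2 kcal/mol in electronic energy above the minimum at the reactant end of the path at ωB97M-V/def2-TZVP//B3LYP-D3(BJ)/def2-SVP in the gas phase. The blind forecast of 62.0 kcal/mol for the barrier in electronic energy above the minimum at the reactant end of the path at ωB97M-V/def2-TZVP//B3LYP-D3(BJ)/def2-SVP in the gas phase was 30.2 kcal/mol too low.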